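In `CC/[CH:3]=[N+:1](/C)[CH2-:4].CO[C:7]#[CH:2]>>CC[C@@H:3]1[N:1](C)[CH2:4][C:7](OC)=[CH:2]1` an ethyl group sits on C3 and a methyl group on N1, and C4 is a methylene end. C3 also carries one hydrogen and is double-bonded to N1. The two ends of this three-atom unit, C3 and C4, are joined through N1, and the formal charges stand on the unit: plus on N1, minus on C4. In the other partner the triple bond runs between C7 and C2; a methoxy group sits on C7, and C2 carries a hydrogen. The step drawn here, read from left to right, is a 1,3-dipolar cycloaddition of an azomethine ylide to an alkyne.

The right side of the drawing tells which bonds are new. C3 is now joined to C2, and C4 to C7: two bonds form, C3-C2 and C4-C7. The ring they close has five atoms, N1, C3, C2, C7 and C4. C3-N1 drops to a single bond. C2-C7 is a triple bond on the left and a double bond on the right, and the methoxy group stays on C7. The ethyl group stays on C3 and the methyl group on N1. On the right C3 holds four different neighbours: N1, C2, the ethyl group and a hydrogen. The formal charges of the left side are gone, and N1 and C4 are neutral.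

Numbers now come in, and they need a convention. What follows is electronic energy at B3LYP-D3(BJ)/def2-SVP in the gas phase wherever nothing else is named, with each barrier counted from the complex of the two partners. By bond order is meant the Wiberg bond order in the IAO basis, by charge the IAO charge. The path has a single stage. How far apart stand C3 and C2, and C4 and C7, near the start of the stretch in which the bonds change? Once 3% of the stretch of the path in which the bonds change lies behind, the electronic energy at B3LYP-D3(BJ)/def2-SVP in the gas phase has come to 1.4 kcal/mol above the complex of the two partners; C3-C2 measures 2.89 Å (bond order 0.07), C4-C7 measures 2.70 Å (0.08).

Where on the way does the transition state lie? 18% of the stretch of the path in which the bonds change lies before the transition state. Judged by how far the bond changes have come at the transition state, 14% on average (under 40% early, over 60% late), the transition state is early; the per cent of the stretch says where it lies on the way, which is another measure.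

How high is the barrier on the way to the ring of N1, C3, C2, C7 and C4? The calculation gives a 2.1 kcal/mol barrier above the complex of the two partners, in electronic energy at B3LYP-D3(BJ)/def2-SVP in the gas phase. Beside it stands a 3.2 kcal/mol barrier above the complex of the two partners, in electronic energy at ωB97M-V/def2-TZVP//B3LYP-D3(BJ)/def2-SVP in the gas phase.

What do C3-C2 and C4-C7 show on the far side of the transition state? Once 25% of the stretch of the path in which the bonds change lies behind, the electronic energy at B3LYP-D3(BJ)/def2-SVP in the gas phase has come to 1.8 kcal/mol above the complex of the two partners; C3-C2 measures 2.70 Å (bond order 0.19), C4-C7 measures 2.34 Å (0.25). From the point at 25% of that stretch the energy has 92.3 kcal/mol yet to fall to the minimum at the product end of the path. The calculation finds a reaction energy between the minima at the two ends of the path, in electronic energy at B3LYP-D3(BJ)/def2-SVP in the gas phase that comes to -90.5 kcal/mol.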